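`O=[C:3]1[CH2:1][C@@:4](c2cccnc2)(C(F)(F)F)[O:6]1>>O=[C:3]=[CH2:1].FC(F)(F)[C:4](c1cccnc1)=[O:6]`

`O=C(C(F)(F)F)[C@:4]1(C(F)(F)F)[CH2:1][C:3](=O)[O:6]1>>O=[C:3]=[CH2:1].O=C(C(F)(F)F)[C:4](C(F)(F)F)=[O:6]`

As drawn, from left to right, either reaction is a [2+2] cycloreversion of a beta-lactone to a ketene and a carbonyl compound.

What stays the same in both reactions is the ring and the way it opens. Each reactant is a beta-lactone, a four-membered ring of three carbons and one oxygen. Around that ring, the methylene carbon C1 is bonded to the carbonyl carbon C3, C3 to the ring oxygen O6, O6 to the quaternary carbon C4, and C4 back to C1. C4 also carries a trifluoromethyl group in each reactant. In the 3-pyridyl member and the trifluoroacetyl member alike, C1-C4 and O6-C3 break, and no new bond appears between atoms that were apart. C1-C3 rises to a double bond, and C4-O6 rises to a double bond. The ring is cut into two fragments: C1 and C3 end up in ketene, the same product in both members, and C4 and O6 end up in a ketone. The one group that is changed is the second substituent on C4, a reacting atom at one end of C1-C4. In the 3-pyridyl member it is a pyridine ring joined to C4 through a ring carbon; in the trifluoroacetyl member it is a carbonyl group joined to C4 through its carbon, and that carbonyl carbon bears a further trifluoromethyl group. Each group stays on C4 in the product: the 3-pyridyl member gives a trifluoromethyl ketone with the pyridine ring on its carbonyl carbon, and the trifluoroacetyl member gives a diketone with two adjacent carbonyl groups, each capped by a trifluoromethyl group.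

Every barrier below is computed at B3LYP-D3(BJ)/def2-SVP in the gas phase; gaps of 1.0 kcal/mol or less are left uncalled; one set of geometries, from B3LYP-D3(BJ)/def2-SVP, serves both kinds of energy, and the harmonic frequencies come from there too; both members' barriers are counted from the reactant at its lowest located minimum; 298.15 K and 1 atm, ideal gas, are the conditions of the free energies. The 3-pyridyl member's barrier stands at 53.3 kcal/mol and the trifluoroacetyl member's at 52.6 kcal/mol in electronic energy; with 0.7 kcal/mol between the two, the barriers are too close to call. In free energy one finds a barrier of 50.0 kcal/mol for the 3-pyridyl member and of 48.8 kcal/mol for the trifluoroacetyl member: the two lie 1.2 kcal/mol apart, and the trifluoroacetyl member has the lower barrier. Between electronic energy and free energy the two barriers move by -3.3 kcal/mol (the 3-pyridyl member) and -3.8 kcal/mol (the trifluoroacetyl member); the gap, the trifluoroacetyl member's barrier less the 3-pyridyl member's, goes from -0.7 kcal/mol to -1.2 kcal/mol: a move of 0.5 kcal/mol. Across 170 counted pairs of 138 reactions in this class, a gap moves by 0.5 kcal/mol in the median where a barrier moves by 3.4 kcal/mol (sizes alone), and by 0.8 kcal/mol or less in eight pairs of ten; the order that is called in electronic energy, in 129 pairs, stands in free energy in 115, is turned round in none and is too close to call in 14; the count holds this pair too. For a further pair of this class, the estimate of the gap in free energy is the gap in electronic energy, to within 0.8 kcal/mol in eight cases of ten; a single barrier is another matter: its median move, 3.4 kcal/mol, is at least twice the gap's, 0.5 kcal/mol; these numbers leave aside how near the harmonic treatment comes to the truth. This pair's own move of the gap, 0.5 kcal/mol, lies within the 0.8 kcal/mol of eight in ten; and an order that cannot be called in electronic energy is called in free energy: the lower barrier is the trifluoroacetyl member's.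

How often such an estimate holds was counted on some computed cases of the class; for further cases it may hold less often.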